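The bonds to make in `C[CH:7]=[N+:6]=[N-:2].C/[N:5]=[CH:1]/CCC#N>>C[C@@H:7]1[N:6]=[N:2][N:5](C)[C@@H:1]1CCC#N` are C7-C1 and N2-N5. The step drawn here, read from left to right, is a 1,3-dipolar cycloaddition of a diazo compound to an imine. On the left stands diazoethane: C7 carries a methyl group and one hydrogen and is double-bonded to N6, which has the formal plus charge, and N6 is double-bonded to the terminal N2, which has the formal minus charge. Its partner is an imine with a double bond between C1 and N5. N5 carries a methyl group, and C1 carries one hydrogen and a chain of two methylene groups that ends in the cyano group. No bond is drawn as broken outright: C7-N6 drops to a single bond, and C1-N5 drops to a single bond. New in the product is a five-membered triazoline ring of C7, N6, N2, N5 and C1, drawn with no formal charge. C7 is now a stereocentre bearing its methyl group and hydrogen, C1 is a stereocentre bearing its hydrogen and the cyano chain, and N5 has three single bonds, to its methyl group, C1 and N2. Geometries from B3LYP-D3(BJ)/def2-SVP; on them electronic energies in the gas phase, barriers from the separated molecules. At B3LYP/def2-SVP this step's barrier is 22.7 kcal/mol, at B3LYP-D3(BJ)/def2-SVP 14.8 kcal/mol: a move by -7.9 kcal/mol. Of its class 67 steps are computed alike: for them that move has a median of -8.5 kcal/mol, and eight of ten lie between -10.2 kcal/mol and -6.8 kcal/mol: this step lies inside that span. The barrier at B3LYP-D3(BJ)/def2-SVP of a next step computed alike is estimated by its barrier at B3LYP/def2-SVP with the class's median added, give or take 1.7 kcal/mol: eight of ten or more of the counted steps lay inside. If nothing is added, this step's barrier at B3LYP/def2-SVP is 7.9 kcal/mol off the one at B3LYP-D3(BJ)/def2-SVP; adding the median gives 14.2 kcal/mol and leaves 0.6 kcal/mol: within the allowance. This step is itself among the 67 steps counted.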